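Before any figure is quoted for this step, it is worth asking what exactly is being counted. Start with the structures. The diene `C[C:2]1=[CH:8][CH:9]=[CH:6]C1` is a ring of five carbons, and its methyl group sits on C2, one end of the diene unit; the other end, C6, bears only hydrogen. The alkene `[CH2:3]=[CH:5]C(=O)OC` carries a methyl ester group on C5, while C3 is a plain methylene end. In the product `COC(=O)[C@@H:5]1[CH2:3][C@:2]2(C)[CH:8]=[CH:9][C@H:6]1C2` two new bonds are drawn: C2-C3 forms and C6-C5 forms. C8-C9 rises to a double bond, and C2-C8, C9-C6 and C3-C5 each drop to a single bond. At the saddle point the reacting atoms form a ring of six atoms, in the endo arrangement.

How high is the barrier, then? And does the answer depend on the kind of energy and on the place from which the climb is counted? A convention has to be fixed at the outset: what follows is electronic energy at ωB97M-V/def2-TZVP on geometries from B3LYP-D3(BJ)/def2-SVP in the gas phase wherever nothing else is named, with each barrier counted from the separated molecules.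

Under that convention the calculation finds a barrier in electronic energy above the separated molecules at ωB97M-V/def2-TZVP//B3LYP-D3(BJ)/def2-SVP in the gas phase that comes to 12.5 kcal/mol. This is the bare energy of motionless nuclei. Zero-point energy is the vibrational energy that a molecule keeps even in its lowest vibrational state. With it included, the same saddle point shows a barrier in electronic energy with zero-point energy above the separated molecules at ωB97M-V/def2-TZVP//B3LYP-D3(BJ)/def2-SVP in the gas phase that comes to 14.5 kcal/mol. What does the thermal correction do next? The answer is a barrier in enthalpy above the separated molecules at ωB97M-V/def2-TZVP//B3LYP-D3(BJ)/def2-SVP in the gas phase that comes to 13.6 kcal/mol. Then comes the free energy, where the computed value is a barrier in free energy (harmonic, 1 atm) above the separated molecules at ωB97M-V/def2-TZVP//B3LYP-D3(BJ)/def2-SVP in the gas phase that comes to 27.8 kcal/mol. How are the low modes handled? Treated the other way, they lead to a barrier in free energy (low modes after Grimme, 1 atm) above the separated molecules at ωB97M-V/def2-TZVP//B3LYP-D3(BJ)/def2-SVP in the gas phase that comes to 28.3 kcal/mol. Which standard state is meant? With the other one, the same treatment yields a barrier in free energy (low modes after Grimme, 1 M) above the separated molecules at ωB97M-V/def2-TZVP//B3LYP-D3(BJ)/def2-SVP in the gas phase that comes to 26.5 kcal/mol.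

One question remains: from where is the climb counted? The two partners can form a complex ahead of the saddle point, and that complex is a starting point of its own. Taken from it, the optimised structures give a barrier in electronic energy above the complex of the two partners at ωB97M-V/def2-TZVP//B3LYP-D3(BJ)/def2-SVP in the gas phase that comes to 16.9 kcal/mol. The free-energy count from this zero is a barrier in free energy (low modes after Grimme, 1 atm) above the complex of the two partners at ωB97M-V/def2-TZVP//B3LYP-D3(BJ)/def2-SVP in the gas phase that comes to 20.2 kcal/mol. How far apart do the two zeros lie on the surface of the geometries themselves? There, counted from the complex of the two partners the barrier in electronic energy at B3LYP-D3(BJ)/def2-SVP in the gas phase is 6.3 kcal/mol higher than counted from the separated molecules. One caution: in a basis of this size each partner borrows the other's basis functions once the two are close, which lowers the complex and the transition state by a few kcal/mol against the separated molecules (basis-set superposition).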